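In `[CH2:7]=[NH+:2][CH2-:9].CO[C:3](C)=[CH2:4]>>CO[C@@:3]1(C)[CH2:9][NH:2][CH2:7][CH2:4]1`, C3 of the alkene carries a methoxy group and a methyl group, and C4 is a bare methylene end. On the other partner, the methylene ends C7 and C9 stand on either side of N2, which bears one hydrogen and a positive formal charge. C7-C4 and C9-C3 form, while C7-N2 drops to a single bond and C4-C3 drops to a single bond. The product as drawn is a ring of five atoms, with the methoxy and methyl groups both on C3.

As drawn, from left to right, this step is a 1,3-dipolar cycloaddition of an azomethine ylide to an alkene.

Where were the structures found? The saddle point and the minima on both sides were optimised at B3LYP-D3(BJ)/def2-SVP, and every other level named here is a single point on those structures. At the saddle point the reacting atoms form a ring of five atoms, and the arrangement is endo, with methyl as the reference group.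

How high is the barrier at the level of the optimisation, and what is the energy of the whole step? Unless something else is named, an energy here is an electronic energy at B3LYP-D3(BJ)/def2-SVP in the gas phase and a barrier is counted from the separated molecules. The calculation gives a 5.0 kcal/mol barrier in electronic energy above the separated molecules at B3LYP-D3(BJ)/def2-SVP in the gas phase. For the whole step it has a reaction energy of -60.0 kcal/mol in electronic energy between the separate, relaxed molecules of the two sides at B3LYP-D3(BJ)/def2-SVP in the gas phase.

What does B3LYP-D3(BJ)/6-31G(d) give on these structures? This single point returns a 3.3 kcal/mol barrier in electronic energy above the separated molecules at B3LYP-D3(BJ)/6-31G(d)//B3LYP-D3(BJ)/def2-SVP in the gas phase. The step as a whole comes out with a reaction energy of -65.4 kcal/mol in electronic energy between the separate, relaxed molecules of the two sides at B3LYP-D3(BJ)/6-31G(d)//B3LYP-D3(BJ)/def2-SVP in the gas phase. Set against B3LYP-D3(BJ)/def2-SVP, B3LYP-D3(BJ)/6-31G(d)//B3LYP-D3(BJ)/def2-SVP lowers the barrier, counted from the separated molecules, by 1.7 kcal/mol; both barriers are in electronic energy in the gas phase.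

Which values belong to M06-2X/6-31G(d)? The saddle point has a 3.5 kcal/mol barrier in electronic energy above the separated molecules at M06-2X/6-31G(d)//B3LYP-D3(BJ)/def2-SVP in the gas phase. Across the step stands a reaction energy of -73.4 kcal/mol in electronic energy between the separate, relaxed molecules of the two sides at M06-2X/6-31G(d)//B3LYP-D3(BJ)/def2-SVP in the gas phase. Set against B3LYP-D3(BJ)/def2-SVP, M06-2X/6-31G(d)//B3LYP-D3(BJ)/def2-SVP lowers the barrier, counted from the separated molecules, by 1.5 kcal/mol; both barriers are in electronic energy in the gas phase.

And PBE0-D3(BJ)/def2-SVP? Its single point yields a 3.9 kcal/mol barrier in electronic energy above the separated molecules at PBE0-D3(BJ)/def2-SVP//B3LYP-D3(BJ)/def2-SVP in the gas phase, and the two sides are separated by a reaction energy of -69.4 kcal/mol in electronic energy between the separate, relaxed molecules of the two sides at PBE0-D3(BJ)/def2-SVP//B3LYP-D3(BJ)/def2-SVP in the gas phase. Set against B3LYP-D3(BJ)/def2-SVP, PBE0-D3(BJ)/def2-SVP//B3LYP-D3(BJ)/def2-SVP lowers the barrier, counted from the separated molecules, by 1.1 kcal/mol; both barriers are in electronic energy in the gas phase.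

What happens at PBE0-D3(BJ)/def2-TZVP? The saddle point now stands at a 6.1 kcal/mol barrier in electronic energy above the separated molecules at PBE0-D3(BJ)/def2-TZVP//B3LYP-D3(BJ)/def2-SVP in the gas phase, and the two sides are separated by a reaction energy of -65.5 kcal/mol in electronic energy between the separate, relaxed molecules of the two sides at PBE0-D3(BJ)/def2-TZVP//B3LYP-D3(BJ)/def2-SVP in the gas phase. Set against B3LYP-D3(BJ)/def2-SVP, PBE0-D3(BJ)/def2-TZVP//B3LYP-D3(BJ)/def2-SVP raises the barrier, counted from the separated molecules, by 1.1 kcal/mol; both barriers are in electronic energy in the gas phase.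

One level remains, ωB97M-V/def2-TZVP. Its single point finds a 7.7 kcal/mol barrier in electronic energy above the separated molecules at ωB97M-V/def2-TZVP//B3LYP-D3(BJ)/def2-SVP in the gas phase, and for the step as a whole there is a reaction energy of -67.4 kcal/mol in electronic energy between the separate, relaxed molecules of the two sides at ωB97M-V/def2-TZVP//B3LYP-D3(BJ)/def2-SVP in the gas phase. Set against B3LYP-D3(BJ)/def2-SVP, ωB97M-V/def2-TZVP//B3LYP-D3(BJ)/def2-SVP raises the barrier, counted from the separated molecules, by 2.7 kcal/mol; both barriers are in electronic energy in the gas phase.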